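`COC[C@@H]1C[C@:4]2(C)[N:1]=[N:8][C@H:5]1[N:3]=[N:9]2>>COC[C@@H]1C[C:4](C)=[N:1][N:8]=[CH:5]1.[N:3]#[N:9]`

`C[C@@H]1C[C@:4]2(C)[N:1]=[N:8][C@H:5]1[N:3]=[N:9]2>>C[C@@H]1C[C:4](C)=[N:1][N:8]=[CH:5]1.[N:3]#[N:9]`

Read from left to right, both reactions drawn here are of one class: each is a retro-Diels-Alder loss of dinitrogen from the bridged adduct of an azine and an alkene or allene.

The methoxymethyl member and the methyl member share one bridged skeleton, in which the bridgehead carbons C4 and C5 are joined by three bridges of two atoms each. In one bridge, N1 stands on C4 and N8 on C5, with a double bond between the two nitrogens. In the second, N9 stands on C4 and N3 on C5, again with a nitrogen-nitrogen double bond. The third bridge holds two carbons: a methylene group on C4 and a methine carbon on C5. C4 carries a methyl group in both members, and C5 carries a hydrogen. In both reactions the C4-N9 and N3-C5 bonds break. C4-N1 rises to a double bond, C5-N8 rises to a double bond, N3-N9 rises to a triple bond, and N8-N1 drops to a single bond. The one group that is changed stands on the methine carbon: a methoxymethyl group in the methoxymethyl member, a methyl group in the methyl member. That carbon is bonded to C5, so the group sits next to an atom that loses a bond. The products are dinitrogen, made of N3 and N9, and a six-membered ring of C4, N1, N8, C5 and the two bridge carbons.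

Which barrier is the lower is said only for gaps over 1.0 kcal/mol; either member's barrier starts from the reactant at its lowest located minimum; the energies at both levels rest on the geometries optimised at B3LYP-D3(BJ)/def2-SVP; the kind of energy and the medium stay the same throughout: electronic energy, in the gas phase.

For the methoxymethyl member the barrier at B3LYP-D3(BJ)/def2-SVP is 10.8 kcal/mol, for the methyl member it is 9.9 kcal/mol; the gap, 0.9 kcal/mol, is too close to call.

At ωB97M-V/def2-TZVP one finds a barrier of 14.0 kcal/mol for the methoxymethyl member and of 12.8 kcal/mol for the methyl member; the methyl member's is the lower by 1.2 kcal/mol.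

Between B3LYP-D3(BJ)/def2-SVP and ωB97M-V/def2-TZVP the two barriers move by +3.2 kcal/mol (the methoxymethyl member) and +2.9 kcal/mol (the methyl member); with its sign, as the methyl member's barrier less the methoxymethyl member's, the gap reads -0.9 kcal/mol and then -1.2 kcal/mol: a move of 0.3 kcal/mol.

Over 416 counted pairs, made of 385 reactions of this class, the sizes of the moves have these medians: 3.4 kcal/mol for a barrier, 0.2 kcal/mol for a gap; for eight of ten gaps the move is 0.4 kcal/mol or less; where the gap is called at B3LYP-D3(BJ)/def2-SVP, in 71 pairs, the order holds at ωB97M-V/def2-TZVP in 56, turns in none and is too close to call in 15; this pair is one of those counted.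

If a further pair of this class is in question, what the gap is at B3LYP-D3(BJ)/def2-SVP serves as the estimate at ωB97M-V/def2-TZVP, and eight of ten stay within 0.4 kcal/mol of that; a barrier by itself moves by 3.4 kcal/mol in the median, at least twice as far as a gap (0.2 kcal/mol); none of these numbers says how accurate either level is.

For this pair the gap's move is 0.3 kcal/mol: within the 0.4 kcal/mol that covers eight cases of ten; the order of the two is too close to call at B3LYP-D3(BJ)/def2-SVP and called at ωB97M-V/def2-TZVP, with the methyl member the lower.

How often such an estimate holds was counted on some computed cases of the class; for further cases it may hold less often.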